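Student: How high is the barrier when `C=CO` and `[H]/N=C\N` join to give `[H]/N=C\CC(N)O`, and what does the saddle point look like?

Tutor: Let me begin with a forecaster who saw only the structures. The forecaster thought at once of a four-centre exchange, which it expected to be poorly matched in orbital phase and therefore costly. Here is what the drawings themselves say. In the labelled reaction `O[CH:8]=[CH2:9].[H]/N=[CH:2]\[NH2:7]>>[H]/N=[CH:2]\[CH2:9][CH:8](O)[NH2:7]` the amino nitrogen N7 is bonded to C2 in the reactant and to C8 in the product. C9-C2 forms, C8-N7 forms, and C2-N7 breaks. The double bond C8-C9 drops to a single bond. The four reacting atoms, C2, N7, C8 and C9, make up a ring of four at the transition state.

The forecaster reasoned that the hydroxyl group on C8 should make C9 the nucleophilic end of the double bond, so that C9 would pair naturally with an electrophilic C2. It thought the imine nitrogen on C2 could support positive character there as N7 departs. It expected such help from the substituents to be limited. The forecaster argued that C2-N7 would have to stretch considerably before either new bond could close, so it expected both new bonds to stand well short of their final lengths. It expected the carbon-carbon contact to be somewhat more developed than the carbon-nitrogen one. The forecaster judged that the step should release a moderate amount of energy, and it guessed a central transition state. From the phase mismatch and the polarised partners it inferred its guess for the barrier.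

Now to the saddle point itself. The calculation gives C9-C2 at 1.72 Å and C8-N7 at 2.00 Å and C2-N7 at 1.56 Å at the transition state. To judge how far each bond has changed we need a convention: charges are IAO charges and bond orders are Wiberg bond orders in the IAO basis, at B3LYP-D3(BJ)/def2-SVP on the data set's geometries. On that scale, C9-C2 has made 70% of its change in bond order at the transition state, and C8-N7 has made 44% of its change in bond order. For the breaking bond, C2-N7 has made 32% of its change in bond order. On this scale it lags behind both new bonds, so the forecaster's guess that its stretching would come first does not hold. Averaged over them, the three forming and breaking bonds have made 48% of their change in bond order on average, and the calculation gives a synchronicity of 0.78 at the transition state. On the two new bonds: C9-C2 is further along than C8-N7 at the transition state. The calculation also puts C8-C9 with a bond order of 1.14 at the transition state. The charges in the ring come out as C9 with a charge of -0.38 e and C2 with a charge of 0.13 e.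

Your question about the height needs a convention too: barriers are counted from the separate reactants, each as the data set optimised it on its own; unless something else is named they are given in electronic energy, in the gas phase, at B3LYP-D3/TZVP. The energies are the RGD1 data set's own, at B3LYP-D3/TZVP; the set assigned the saddle point to this reaction with a trained classifier and reports no path followed from it at a DFT level; bond orders and charges are ours, at B3LYP-D3(BJ)/def2-SVP on the data set's geometries. For the forward direction the calculation gives a barrier of 55.3 kcal/mol in electronic energy at B3LYP-D3/TZVP in the gas phase (above the separate reactants, each as the data set optimised it on its own). Between the two sides it gives a reaction energy of -16.4 kcal/mol in electronic energy at B3LYP-D3/TZVP in the gas phase (between the molecules of the two sides, each as the data set optimised it on its own). The way back has a reverse barrier of 71.7 kcal/mol in electronic energy at B3LYP-D3/TZVP in the gas phase (above the product as the data set optimised it on its own).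

That leaves the verdicts, item by item. On the character of the saddle point: the blind forecast that the transition state would be central holds: this is a central transition state. On the carbon-carbon distance: the blind forecast of 2.15 Å for C9-C2 at the transition state came out 0.43 Å too long. On the carbon-nitrogen distance: the forecast of 2.05 Å for C8-N7 came out 0.05 Å too long, which counts as a hit. On the height: the blind forecast of 46.0 kcal/mol for the barrier in electronic energy at B3LYP-D3/TZVP in the gas phase (above the separate reactants, each as the data set optimised it on its own) came out 9.3 kcal/mol too low.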